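Read as drawn, the reacting atoms of `[H]/[C-:8]=[NH+:5]/[C:1](=O)CC(=O)NC>>[H]/[N:5]=[CH:8]/[C:1](=O)CC(=O)NC` carry a carbonyl group at C1 and a hydrogen each at N5 and C8. In this step a carbon-carbon bond forms and a carbon-nitrogen bond breaks; the steps of its class, steps that start from one molecule, taken from a public data set and computed anew, all share this pattern of bonds between the same elements. Of a structure only the changing bonds, and which of them have an atom in common, decide on membership; 10 non-hydrogen atoms is the largest member's size. The reactant is one open-chain molecule. C8 has a formal negative charge and N5 a formal positive charge, and a double bond joins these two atoms. Beyond N5 the chain continues with C1, the carbon of a carbonyl group, whose other substituent is a methylene group. That methylene group leads on to an amide carbonyl, and the amide nitrogen carries a hydrogen and a methyl group. The step exchanges the partner of C1: the C1-N5 bond breaks and the C1-C8 bond forms. At the saddle point C1, N5 and C8 are the reacting atoms of a ring of three atoms. What is new in the product is the C1-C8 bond: C8 now bears the carbonyl group beside its hydrogen, N5 bears its hydrogen as its sole substituent, and both formal charges are gone. B3LYP-D3(BJ)/def2-SVP, gas phase, for energies, geometries and harmonic frequencies alike; in this class one molecule passes through the saddle point, and both barriers count from the minimum at the reactant end of the path. Vibrations keep half a quantum each even at absolute zero: the zero-point energy; its change on the way to the saddle point goes into the barrier. This step's barrier goes from 27.2 kcal/mol in electronic energy to 25.8 kcal/mol with zero-point energy: by -1.4 kcal/mol. 135 of this class's steps give a median correction of -1.7 kcal/mol; their middle four fifths span -2.8 kcal/mol to -1.0 kcal/mol; the step told here lies inside that range. With 1.7 kcal/mol taken off, the electronic barrier met the barrier with zero-point energy within 1.1 kcal/mol in at least four of five counted steps; the same serves for a further step of the class. Applied here the rule yields 25.5 kcal/mol, the calculation 25.8 kcal/mol; that leaves 0.3 kcal/mol, which is inside the margin.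

How often such an estimate holds was counted on some computed cases of the class; for further cases it may hold less often.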